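Which bonds change when the silyl group shifts on this acetoxy-substituted ring, and what barrier goes with the step?

Read the groups off the drawing: `CC(=O)O[C:5]1=[CH:2][CH:7]=[CH:9][C@@H:8]1[SiH3:6]>>CC(=O)O[C@@:5]1([SiH3:6])[CH:2]=[CH:7][CH:9]=[CH:8]1`. The step drawn here, read from left to right, is a [1,5]-sigmatropic shift of a silyl group around a cyclopentadiene ring.

The reactant is a five-membered carbon ring with two double bonds in it. C8 is its one saturated ring carbon, and it bears one hydrogen and the silyl group, Si6 with its three hydrogens. C5, a ring neighbour of C8, bears the acetoxy group through oxygen and carries no hydrogen. C5 is also one end of the double bond C5-C2. The other ring neighbour of C8 is C9, one end of the second double bond, C7-C9. C2, C7 and C9 each bear one hydrogen, and the single bond C2-C7 links the two double bonds.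

Now read across the arrow. At silicon, one bond breaks and one forms: Si6-C8 breaks and Si6-C5 forms, so the silyl group passes from C8 to its neighbour C5. Silicon keeps its three hydrogens. Four ring bonds change as well. C5-C2 drops to a single bond, and so does C7-C9. C2-C7 rises to a double bond, and so does C8-C9. The five ring carbons stay linked in the same sequence, and within the acetoxy group no bond changes. In the product the saturated ring carbon is C5, which bears both the acetoxy group and the silyl group, while C8 bears its hydrogen alone.

On geometries from B3LYP-D3(BJ)/def2-SVP throughout: electronic energies in the gas phase, with barriers from the reactant at its lowest located minimum. From B3LYP-D3(BJ)/def2-SVP to B3LYP-D3(BJ)/def2-TZVP this step's barrier goes from 16.1 kcal/mol to 16.2 kcal/mol: by +0.1 kcal/mol. Among the 212 steps of its class computed alike the median move is -0.1 kcal/mol; between -0.5 kcal/mol and +0.3 kcal/mol lie eight of ten: this step lies inside that span. A small median move, -0.1 kcal/mol: on a next step of this class computed alike allow for 0.4 kcal/mol around the barrier at B3LYP-D3(BJ)/def2-SVP with the median added: so near the sum came to the barrier at B3LYP-D3(BJ)/def2-TZVP in eight of ten or more of these steps. Held against this step: the sum, 16.0 kcal/mol, lies 0.2 kcal/mol from the barrier at B3LYP-D3(BJ)/def2-TZVP, 16.2 kcal/mol: inside the allowance.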